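In `COC(=O)[N-:6][N+:2](C)=[CH2:1].Fc1ccc([C:3]#[CH:8])cc1>>COC(=O)[N:6]1[N:2](C)[CH2:1][CH:8]=[C:3]1c1ccc(F)cc1`, the bonds to be made are C1-C8 and N6-C3, and no bond is broken outright: C1-N2 drops to a single bond and C8-C3 drops from a triple to a double bond. The step drawn here, read from left to right, is a 1,3-dipolar cycloaddition of an azomethine imine to an alkyne. The dipole partner is `[CH2:1]=[N+:2](C)[N-:6]C(=O)OC`. Its methylene carbon C1 carries two hydrogens and is double-bonded to N2, which bears a methyl group and a formal positive charge. N6, bonded to N2, bears a formal negative charge and a methoxycarbonyl group. The alkyne partner is `[CH:8]#[C:3]c1ccc(F)cc1`, a terminal alkyne. C8 carries one hydrogen, and C3 carries a benzene ring with a fluorine atom para to the alkyne. The product is `COC(=O)[N:6]1[C:3](c2ccc(F)cc2)=[CH:8][CH2:1][N:2]1C`, which holds a five-membered ring of two nitrogens and three carbons, with one carbon-carbon double bond inside it. The ring runs from N6 to N2, on to C1, C8 and C3, and closes back at N6. The aryl-bearing carbon C3 is the one joined to N6, and the hydrogen-bearing carbon C8 is the one joined to C1. C1 is now a ring methylene carbon with single bonds to N2 and C8. C8 and C3 are the two alkene carbons of the ring. The formal charges on N2 and N6 are gone, and the product is drawn with no charge on any atom. Reaction energies are differences between the separate, relaxed molecules of the two sides; the two levels differ in how the energy is computed, not in the structures: the geometries are those of B3LYP-D3(BJ)/def2-SVP; the energies are electronic, in the gas phase. The reaction energy of this step is -57.5 kcal/mol at B3LYP/def2-SVP, -66.1 kcal/mol at B3LYP-D3(BJ)/def2-SVP, a shift of -8.6 kcal/mol. For this class (137 counted steps), the shift has a median of -7.9 kcal/mol, eight of ten from -9.4 kcal/mol to -6.8 kcal/mol; this step is among those counted and lies inside that span. On a further step of the class, the class's rule gives that step's reaction energy at B3LYP-D3(BJ)/def2-SVP as the one at B3LYP/def2-SVP less 7.9 kcal/mol, allowing 1.5 kcal/mol, that span's farthest reach from its median; the margin is on the shift between the two levels alone, not on how accurate either level is. Worked on this step, -57.5 kcal/mol less 7.9 kcal/mol makes -65.4 kcal/mol; the calculation at B3LYP-D3(BJ)/def2-SVP has -66.1 kcal/mol, 0.7 kcal/mol away, inside the margin.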